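Look at what sits around the reacting atoms in `COC(=O)[C:8]1=[CH:6][C@H:3]2C[C@@](C)(OC)[C@@H:4]1[O:2][C:1]2=O>>COC(=O)[C:8]1=[CH:4][C@](C)(OC)C[CH:3]=[CH:6]1.O=[C:1]=[O:2]`. C4 carries one hydrogen and O2, and it is joined to C8, which holds the methyl ester group. The other carbon neighbour of C4 has no hydrogen and holds a methyl group and a methoxy group. C3 carries one hydrogen and is joined to a ring methylene, to C6 and to the carbonyl carbon C1. C6 carries one hydrogen and is double-bonded to C8. O2 is the single-bonded oxygen of the lactone, and C1 is its carbonyl carbon. The reactant holds a carbon ring of six atoms with one double bond, and the lactone link of one carbon and one oxygen joins two carbons of that ring. Two bonds break in this step, C3-C1 and C4-O2, and C1 and O2 come away from the ring. O2-C1 rises to a double bond, and C1 leaves with its two oxygens as carbon dioxide. C3-C6 rises to a double bond, as does C8-C4, and C6-C8 drops to a single bond. The ring that remains is a diene: C4 now bears no oxygen, and C3 no carbonyl carbon.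

A card (the numbers of one class's reactions, counted together) of this reaction's class rests on 30 reactions that we have computed ourselves; each is, as drawn, a retro-Diels-Alder loss of carbon dioxide from the bicyclic adduct of a 2-pyrone and an alkene; without exception they start from the adduct of 2-pyrone or methyl 2-pyrone-5-carboxylate and a 1,1-disubstituted alkene. Measured from the minimum at the reactant end of the path, every barrier here is an electronic energy at ωB97M-V/def2-TZVP//B3LYP-D3(BJ)/def2-SVP in the gas phase. Half of the card's barriers lie under 38.0 kcal/mol, half over it; the middle eight tenths reach from 35.9 kcal/mol to 39.7 kcal/mol. Tried on its own members, each left out in turn, the median of the others misses the calculated barrier by 1.2 kcal/mol on the mean; 80% of these estimates lie within two kcal/mol. The estimate for this reaction is 37.9 kcal/mol: the median of the members beside it. The barrier that the calculation finds for this reaction is 40.5 kcal/mol. Among the card's barriers this one lies over the upper end of the span that holds eight of ten. The estimate came out 2.6 kcal/mol too low, a miss larger than the card's mean error of 1.2 kcal/mol. At the saddle point, in eight of ten of the card's reactions C3-C1 measures between 1.77 Å and 1.84 Å; the card's estimate is 1.81 Å, the calculated length 1.84 Å; in eight of ten of the card's reactions C4-O2 measures between 2.11 Å and 2.23 Å; the card's estimate is 2.16 Å, the calculated length 2.14 Å.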